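`N[O:4][CH3:9].N[CH:7]=[CH2:1]`

C9-O4, the bond between the methyl carbon and the oxygen of `[CH3:9][O:4]N`, is the one that the first step breaks. In this small molecule O4 sits between the methyl group C9 and an amino group. The partner is `C=CN`, a two-carbon alkene with an amino group on one of its carbons. With labels it reads `[CH2:1]=[CH:7][NH2:5]`: C1 is the methylene carbon, C7 bears the nitrogen N5. Set the two molecules side by side, and a methyl group and an oxygen face the two carbons of a double bond. Which of them is bonded to which carbon in the product?

In step 1 C9-C7 and O4-C1 form and C9-O4 breaks. That gives `C[C@H](N)CON`, with labels `N[O:4][CH2:1][C@@H:7]([NH2:5])[CH3:9]`. Read off the drawing: the methyl group C9 now sits on C7, next to the amino group. The oxygen, with its own amino group attached, sits on the methylene carbon C1. The double bond of the alkene is drawn single. C7 has four different neighbours and is a stereocentre. The four reacting atoms, C9, O4, C1 and C7, form a ring of four at the saddle point. How do the three changing bonds stand in that one picture? The optimised saddle point has lengths of 2.43 Å for C9-C7 and 1.84 Å for O4-C1 and 2.14 Å for C9-O4 at the saddle point of step 1. A word on terms: by bond order is meant the Wiberg bond order in the IAO basis, by charge the IAO charge, at B3LYP-D3(BJ)/def2-SVP on the data set's geometries. On that scale the calculation finds a bond order of 0.40 for C9-C7 at the saddle point of step 1, a bond order of 0.49 for O4-C1 and a bond order of 0.39 for C9-O4. The alkene bond shows a bond order of 1.40 for C7-C1.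

How high is this saddle point?

A barrier counts from the side before its step, each molecule optimised on its own, and stands, like every energy here, at B3LYP-D3/TZVP in the gas phase; all are electronic energies, without zero-point or thermal corrections. The RGD1 data set reports no path followed from any of these saddle points at a DFT level: it tied each to its reaction by a trained classifier; the energies, at B3LYP-D3/TZVP, are the set's; the bond orders and charges, at B3LYP-D3(BJ)/def2-SVP on its geometries, are ours. The data set lists step 2 in the opposite direction: there the side told here as the reactant is listed as the product, and the barrier told here is counted from the data set's own energies of the saddle point and of that side.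

For the addition this means a barrier of 71.7 kcal/mol for step 1. Its two sides differ by a reaction energy of -20.7 kcal/mol for step 1.

Labels run through the whole chain; which of several like atoms carries a label into the next step is our convention and no finding.

Now to `[CH3:9][C@H:7]([NH2:5])[CH2:1][O:4]N` as a reactant. It has two heteroatom groups on neighbouring carbons: the amino group N5 on C7 and the oxygen O4 on C1. What is there to change between two such neighbours? In step 2 C7-O4 and C1-N5 form and C7-N5 and C1-O4 break. The result is `C[C@H](CN)ON`, with labels `N[O:4][C@@H:7]([CH2:1][NH2:5])[CH3:9]`. In this drawing the two groups have swapped their carbons. The oxygen sits on the carbon that bears the methyl group, and the amino group sits on the methylene carbon. The carbon skeleton of three atoms is drawn as before, and C7 is a stereocentre here too. Reactant and product are isomers that differ only in where the two groups are attached.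

The reacting atoms C7, N5, C1 and O4 form a ring of four at the saddle point. Where do nitrogen and oxygen sit in that picture? The geometry shows lengths of 1.70 Å for C7-N5 and 2.24 Å for C1-O4 and 2.40 Å for C7-O4 and 1.66 Å for C1-N5 at the saddle point of step 2. For the two bonds to nitrogen the analysis finds a bond order of 0.65 for C7-N5 and a bond order of 0.70 for C1-N5. For the two bonds to oxygen it finds a bond order of 0.18 for C1-O4 and a bond order of 0.14 for C7-O4. The energy of the swap comes out as a barrier of 77.1 kcal/mol for step 2. Between its two sides there is a reaction energy of 0.1 kcal/mol for step 2, and the way back has a reverse barrier of 77.1 kcal/mol for step 2.

With both steps told, what does the profile look like when the two are laid end to end?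

This chain is our joining of separate entries of the data set: one entry's product is the next entry's reactant, and its energies in the two entries agree within 0.05 kcal/mol. Whether a molecule would take this road is not something that the numbers say.

Counted on one common scale, the joint between the steps is the product of step 1 lying 20.7 kcal/mol below the starting molecules. On the two barriers: step 2 has the largest barrier, 77.1 kcal/mol, which is also the largest rise to any later saddle point: judged by electronic energy, it is the slowest step of this chain. A further point belongs right beside that: the highest point of this chain, the saddle point of step 1, does not belong to its slowest step: the largest barrier is step 2's. As for the last structure, this chain ends 20.6 kcal/mol below the starting molecules. On the top of the profile, the saddle point of step 1, 71.7 kcal/mol above the starting molecules, is the highest point of this chain. The second saddle point is placed on this scale as follows: the product of step 1 lies 20.7 kcal/mol below the starting molecules; step 2's barrier is 77.1 kcal/mol; so its saddle point lies 56.4 kcal/mol above the starting molecules.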